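`[Rh+2:4]<-1<-2<-3<-4(<-[n:3]5c(c(nc6c5N(S(N=C6N)(=O)=O)CC(OCC)=O)Br)-c5cccc[cH:1]5)([O:6]C(C)=[O:5])<-[cH-]5[cH]4[cH]3[cH]2[cH]51`

On both sides of this step the rhodium keeps its cyclopentadienyl ring, N3 and O6 stay on the metal, and the fused ring with its bromine, sulfonyl group and ethyl ester arm goes through untouched. Here is the step: `[Rh+2:4]<-1<-2<-3<-4(<-[n:3]5c(c(nc6c5N(S(N=C6N)(=O)=O)CC(OCC)=O)Br)-c5cccc[cH:1]5)([O:6]C(C)=[O:5])<-[cH-]5[cH]4[cH]3[cH]2[cH]51>>[Rh+2:4]<-1<-2<-3<-4<-5([c:1]6ccccc6-c6c(Br)nc7c([n:3]56)N(S(=O)(N=C7N)=O)CC(=O)OCC)(<-[cH]5[cH-]4[cH]3[cH]1[cH]25)<-[O:6]=C([OH:5])C` The step is a metalation of an aromatic carbon by rhodium, with the proton passed to a bound carboxylate. In the drawing Rh4-C1 and H1-O5 form while C1-H1 breaks. The energies and geometries were obtained with a neural network potential, OrbMol v2. The ligands of Rh4 at the start include cyclopentadienyl and acetate. The acetate holds on through O6 alone, O5 hangs free, and N3 of the fused ring sits on the metal as well. At the start C1 touches Rh4, although the drawing gives no bond. Opening the carboxylate chelate comes before this step and is not in the barrier. This is a single step of the cycle, from a complex treated as formed.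

The forecast was made blind, from the structures, the kind of step and a remark on the starting form, with no number in hand. The forecaster reasoned that with C1 already on the metal much of the cost of bringing up the carbon-hydrogen bond had been paid, leaving a short, concerted shift of the proton to the dangling O5. The bare cyclopentadienyl ring, donating less than a permethylated one, was taken to leave the cationic metal hungry for electrons, which acidified C1-H1, and the electron-poor fused ring was thought to hold N3 weakly and push the same way. Against that, the forecaster worried that the bromine and the fused framework might resist lying flat in the new metal ring, adding a little strain, and settled on a modest barrier. For the end point, the forecaster weighed a strong Rh4-C1 bond and relieved charge against acetic acid being a poorer ligand than acetate, and called the step slightly downhill. The saddle point was pictured as fairly central, a touch late in metal-carbon bonding.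

OrbMol v2 approximates ωB97M-V/def2-TZVPD; a small network taught at this level on like steps corrected the electronic energies. The whole is a singly charged cation, taken without a counterion. Gas-phase electronic energy is meant, counted from the starting minimum. The climb ends at a saddle point 9.2 kcal/mol above the start. The barrier is that of a single starting conformer. For the barrier the guess was 9.0 kcal/mol, 0.2 kcal/mol too low. The second minimum sits 10.2 kcal/mol below the first. From there the calculation gives a barrier that comes to 19.4 kcal/mol for the way back. The guess for the end minus the start, -3.0 kcal/mol, turned out 7.2 kcal/mol too high. The electronic energies include no zero-point energy, and a hydrogen moves in this step.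

Now the atoms in motion. Rh4-C1 moves from 2.53 Å in the first minimum to 2.19 Å at the saddle point and to 2.01 Å in the second minimum. The guess for Rh4-C1 in the transition structure, 2.17 Å, ended up 0.02 Å too short. C1-H1 moves from 1.08 Å in the first minimum to 1.29 Å at the transition state. For C1-H1 at the saddle the guess came to 1.33 Å, 0.04 Å too long. At the transition state H1-O5 is 1.36 Å, in the second minimum 0.98 Å. The angle C1-H1-O5 is 168° at the saddle. O5 ends up carrying H1 while O6 stays on the metal, now the carbonyl oxygen of acetic acid. Rh4-O6 reads 2.08 Å at the transition state, against 2.04 Å in the first minimum and 2.16 Å in the second minimum. The new ring runs from Rh4 through C1 and the aryl carbon beside it to the carbon next to N3, and back through N3. At the transition state the angle N3-Rh4-C1 is 78°, in the second minimum 79°. At the transition state the angle O6-Rh4-C1 comes to 98°.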